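As drawn in `FC(F)(F)[C:5]#[CH:9].C[B:2](C)[Cl:7]>>C[B:2](C)/[C:5](C(F)(F)F)=[CH:9]\[Cl:7]`, the bonds to be made are C5-B2 and C9-Cl7, and the bond to be broken is B2-Cl7. The step drawn here, read from left to right, is a haloboration of an alkyne, boron and the halogen adding to one side over four centres. The left side holds two molecules. The alkyne `[CH:9]#[C:5]C(F)(F)F` is a terminal one: C9 carries a hydrogen, and C5 carries a trifluoromethyl group, whose carbon bears three fluorines. C5-C9 is a triple bond on this side and a double bond in the product. The other molecule, `C[B:2](C)[Cl:7]`, is a borane in which B2 carries two methyl groups and Cl7. The right side holds a single molecule, the alkenylborane `C[B:2](C)/[C:5](=[CH:9]\[Cl:7])C(F)(F)F`. Cl7 passes from B2 to C9, which bears that chlorine and its hydrogen in the product. C5 bears the dimethylboryl group and the trifluoromethyl group. Across the double bond, B2 and Cl7 stand on one side as drawn, and the trifluoromethyl group and the hydrogen on C9 stand on the other. B2 has three carbon neighbours in the product, the two methyl carbons and C5. The comparison is of electronic energies in the gas phase; reaction energies are differences between the separate, relaxed molecules of the two sides; both levels are run on one set of geometries, from B3LYP-D3(BJ)/def2-SVP. From B3LYP-D3(BJ)/def2-SVP to ωB97M-V/def2-TZVP this step's reaction energy goes from -22.7 kcal/mol to -19.1 kcal/mol, a shift of +3.6 kcal/mol. In this class, with 62 steps counted, the median shift is +3.8 kcal/mol, with eight of ten between +2.6 kcal/mol and +4.3 kcal/mol; this step, one of those counted, lies inside that span. Given a further step of the class, the estimate of the reaction energy at ωB97M-V/def2-TZVP is the value at B3LYP-D3(BJ)/def2-SVP plus 3.8 kcal/mol, with a margin of 1.2 kcal/mol, that span's farthest reach from its median; the margin is on the shift between the two levels alone, not on how accurate either level is. This step by the rule: -22.7 kcal/mol plus 3.8 kcal/mol comes to -18.9 kcal/mol, against -19.1 kcal/mol at ωB97M-V/def2-TZVP, 0.2 kcal/mol away, inside the margin.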